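`C/[CH:6]=[CH:5]\[CH2:3][O:9][CH:2]=[CH2:7]`

Two bonds carry this rearrangement: C7-C6 forms, and O9-C3 breaks. In the reactant `C/[CH:6]=[CH:5]\[CH2:3][O:9][CH:2]=[CH2:7]` the oxygen O9 links the methylene carbon C3 to the vinyl carbon C2, and the chain runs from C7 through C2, O9, C3 and C5 to C6. Closing the gap between its two ends gives a ring of six reacting atoms, which the located transition state adopts in a boat shape. The drawn structures show the remaining changes. C2-O9 rises to a double bond. C3-C5 rises to a double bond. C7-C2 drops to a single bond. C5-C6 drops to a single bond. The product is the aldehyde `C[C@@H:6]([CH2:7][CH:2]=[O:9])[CH:5]=[CH2:3]`, in which C6 bears the methyl group and has become a stereocentre.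

How high does this saddle point lie, and how does the answer depend on the quantity that is quoted? A convention is needed at the outset: unless something else is named, an energy here is an electronic energy at ωB97M-V/def2-TZVP on geometries from B3LYP-D3(BJ)/def2-SVP in the gas phase, and a barrier is counted from the reactant at its lowest located minimum. For the rearrangement the calculation gives a barrier of 38.9 kcal/mol in electronic energy above the reactant at its lowest located minimum at ωB97M-V/def2-TZVP//B3LYP-D3(BJ)/def2-SVP in the gas phase.

What changes when the nuclei are allowed their vibrations? Zero-point energy is the vibrational energy that a molecule keeps even in its ground vibrational state, summed over all its modes. According to the calculation, going from electronic energy to electronic energy with zero-point energy lowers the barrier by 1.6 kcal/mol. With the thermal terms included as well, going from electronic energy to enthalpy lowers the barrier by 2.0 kcal/mol. The next quantity is the one that enters a rate expression, and here the calculation gives a barrier of 38.6 kcal/mol in free energy (harmonic, 1 atm) above the reactant at its lowest located minimum at ωB97M-V/def2-TZVP//B3LYP-D3(BJ)/def2-SVP in the gas phase. Soft vibrations are the delicate part of any such value. When they are handled differently, the result is a barrier of 38.2 kcal/mol in free energy (low modes after Grimme, 1 atm) above the reactant at its lowest located minimum at ωB97M-V/def2-TZVP//B3LYP-D3(BJ)/def2-SVP in the gas phase. Does the standard state matter for a step with one molecule on either side? The calculation gives a barrier of 38.2 kcal/mol in free energy (low modes after Grimme, 1 M) above the reactant at its lowest located minimum at ωB97M-V/def2-TZVP//B3LYP-D3(BJ)/def2-SVP in the gas phase.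

There remains the question of where the count begins. Only one molecule reacts, yet the geometry reached by following the path back from the saddle point is a starting point of its own. For it the calculation gives a barrier of 38.6 kcal/mol in electronic energy above the minimum at the reactant end of the path at ωB97M-V/def2-TZVP//B3LYP-D3(BJ)/def2-SVP in the gas phase.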